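`C/[CH:3]=[S+:4]/[O-:7].O=C(c1ccco1)[CH:5]=[CH2:1]`

C3-C5 and O7-C1 are the two bonds that have to be made in `C/[CH:3]=[S+:4]/[O-:7].O=C(c1ccco1)[CH:5]=[CH2:1]>>C[C@@H:3]1[S:4][O:7][CH2:1][C@@H:5]1C(=O)c1ccco1`. No bond is lost outright: C3-S4 drops to a single bond, C5-C1 drops to a single bond, and S4-O7 is drawn single on both sides.

What does each partner bring to these bonds? In the sulfur partner, C3 carries a methyl group and one hydrogen and is double-bonded to S4. S4 bears a formal positive charge and is joined to O7, which bears a formal negative charge. The chain C3, S4, O7 therefore has two ends, C3 and O7, and these are the atoms that take on new bonds.

And the other partner? Its double bond runs between C1, a methylene end, and C5. C5 carries one hydrogen and a carbonyl group, and the carbonyl carbon also bears a furan ring, attached through the ring carbon next to the ring oxygen. The two ends of this double bond, C1 and C5, are the atoms that meet the ends of the sulfur chain.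

What ring results? Walk around the product: C3 is bonded to C5, C5 to C1, C1 to O7, O7 to S4, and S4 back to C3. That is a saturated five-membered ring of three carbons, one sulfur and one oxygen, with sulfur and oxygen as neighbours. The formal charges on S4 and O7 are gone. C3 keeps its methyl group, C5 keeps the furyl ketone outside the ring, and both carbons are stereocentres as drawn.

How do the reacting atoms stand at the saddle point? C3-C5 and O7-C1 form in the same step, and at the saddle point the reacting atoms form a ring of five atoms, in an endo arrangement, with the ketone carbonyl group s-cis to the C5-C1 double bond.

How high is that saddle point?

Each number in a solvent rests on single points at the gas-phase geometries, in electronic energy at B3LYP-D3(BJ)/def2-SVP, and is set against the gas phase; the barrier is counted from the complex of the two partners; up to 0.5 kcal/mol counts as about the same. The calculation finds a barrier of 10.4 kcal/mol in the gas phase. Acetonitrile raises the barrier by 1.0 kcal/mol in the conductor-like model and raises it by 0.6 kcal/mol in SMD. Toluene raises the barrier by 0.5 kcal/mol in the conductor-like model and raises it by 0.3 kcal/mol in SMD: both count as about the same as in the gas phase. Acetonitrile and toluene leave the barrier about where the other does, 0.5 kcal/mol apart, both in the conductor-like model.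

Charges are IAO charges. The labelled atoms are C3, S4 and O7 of the sulfur partner and C1 and C5 of the other partner, and at them C3-C5 and O7-C1 form while C3-S4 and C5-C1 each drop to a single bond. The labelled atoms bear 0.46 e less charge, whatever its sign, at the transition state than at the reactant end of the path. Of every 100 steps computed alike whose labelled atoms bear over 0.10 e less charge, signs aside, at the transition state, acetonitrile in the conductor-like model lowers the barrier in 31, leaves it about the same in 36 and raises it in 33: this step is one of the 33 with the higher barrier; in SMD acetonitrile raises this step's barrier. A basis as small as def2-SVP describes oxidised sulfur poorly. This step's gas-phase barrier is better taken from ωB97M-V/def2-TZVP, which on the same geometries gives 18.2 kcal/mol.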